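How far along its path does the saddle point of `C[Si](C)(C)[C-:4]([CH:6]=[CH2:8])[N+:1]#[C:9]C>>C[Si](C)(C)[C:4]1=[CH:6][CH2:8][C:9](C)=[N:1]1` lie, and where does that stand among steps of its kind?

Let us take the bonds one at a time. One bond has to be made: C9-C8, which joins the methylene end of the vinyl group to the carbon at the far end of the triple bond. Three other bonds change as drawn. C4-C6 rises to a double bond, C6-C8 drops to a single bond, and C9-N1 goes from a triple bond to a double bond. The link between C4 and N1 is drawn as a single bond on both sides. No bond breaks outright.

As drawn, from left to right, this step is a 1,5-electrocyclisation of a C-vinyl nitrile ylide.

Now walk along the reactant atom by atom, in the order C8, C6, C4, N1, C9. This chain is open, and its two ends are C8 and C9. The product joins those two ends, so a ring closes. That ring has five members, one nitrogen and four carbons.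

Next, look at what each reacting atom carries. C4 bears the formal negative charge and N1 the formal positive charge. C4 has no hydrogen: its three neighbours are C6, N1 and the silicon of a trimethylsilyl group, so this silyl group stands directly on a reacting atom. C6 carries one hydrogen, and C8 carries two. C9 carries a methyl group, and its only other neighbour in the reactant is N1. N1 itself is bonded to C4 and C9 and to nothing else.

The product has no formal charges. C4 keeps the trimethylsilyl group and is joined to C6 by the double bond. C9 keeps its methyl group and is joined to N1 by the other double bond of the ring. C6 still has its one hydrogen. C8 has become a ring methylene between C6 and C9, with both of its hydrogens in place.

How far a bond has come means the share that it has made of its change in Wiberg bond order between the path's two ends; energies are electronic, at B3LYP-D3(BJ)/def2-SVP, in the gas phase, counted from the minimum at the reactant end of the path. 14.2 kcal/mol up to the saddle point, -39.5 kcal/mol from end to end of the path. The saddle point in numbers: C9-C8 2.41 Å (bond order 0.33). At the saddle point the forming bond has come 26% of its way; its class, 66 steps computed alike, has a median of 25%, with eight of ten from 24% to 25%: this step lies at the upper edge of that span, within a point of its end. Halved at the median of their reaction energies, -42.9 kcal/mol, these steps show a median of 24% at the saddle points of the more downhill half and of 25% in the other half: within a point of each other: in this class the two halves do not part; this step is of the less downhill half. Three classes, computed alike and ordered by their median reaction energies, each with that median and, behind it, the median of how far the bonds have come at its saddle points: this step's class, 66 steps: -42.9 kcal/mol, 25%; a four-electron ring opening of a 2H-oxete, 216 steps: -27.6 kcal/mol, 48%; a Cope rearrangement, 509 steps: -2.0 kcal/mol, 49%. Within one point of the median of this step's class: there lie eight of ten or more of its steps, and so much a next step of the class has to allow for. On the same geometries the more reliable ωB97M-V/def2-TZVP gives this step a reaction energy of -49.2 kcal/mol. At ωB97M-V/def2-TZVP the median reaction energy for this step's class would be about -51 kcal/mol in place of -42.9 kcal/mol.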